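Which bonds have to be made and broken in `C[B:9](C)[C@H:8]1[CH:3]=[CH:4][CH:5]=[C:6]1c1ccoc1>>C[B:9](C)[C@@:6]1(c2ccoc2)[CH:8]=[CH:3][CH:4]=[CH:5]1`? B9-C6 forms and B9-C8 breaks. As drawn, from left to right, this step is a [1,5]-sigmatropic shift of a boryl group around a cyclopentadiene ring.

Now, what are you looking at on the left? You have a ring of five carbons, taken in order C8, C3, C4, C5 and C6, with C6 joined back to C8. The double bonds are drawn between C3 and C4 and between C5 and C6. Which ring carbon holds the boron? That is C8, the one ring carbon with four single bonds. It carries one hydrogen and B9, and B9 carries two methyl groups. And what stands at C6, the neighbour of C8 in the ring? C6 has no hydrogen. Its substituent is a furyl group, joined through a furan carbon that is not next to the furan oxygen.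

What must the ring do as B9 changes its carbon? C8-C3 rises to a double bond and C5-C4 rises to a double bond. C6-C5 drops to a single bond and C4-C3 drops to a single bond. The hydrogen on C8 stays where it is, and the furyl group stays on C6.

What is new on the right, then? C6 is now the ring carbon with four single bonds, and it bears the boron and the furyl group side by side. The ring double bonds now lie between C8 and C3 and between C4 and C5. Boron has three bonds on each side of the arrow: two to its methyl groups and one to a ring carbon.

Barriers from the reactant at its lowest located minimum, in electronic energy, in the gas phase, on geometries optimised at B3LYP-D3(BJ)/def2-SVP. -2.1 kcal/mol: by so much this step's barrier moves from B3LYP-D3(BJ)/def2-SVP, 10.0 kcal/mol, to ωB97M-V/def2-TZVP, 7.9 kcal/mol. Its class, 38 steps computed alike, has a median of -1.2 kcal/mol for that change, with eight of ten from -2.2 kcal/mol to -0.5 kcal/mol: this step lies inside that span. The barrier at B3LYP-D3(BJ)/def2-SVP with the class's median added came within 1.0 kcal/mol of the barrier at ωB97M-V/def2-TZVP in eight of ten or more of these steps: allow for as much on a next step of the class. This step's own sum, 8.8 kcal/mol, misses its barrier at ωB97M-V/def2-TZVP by 0.9 kcal/mol: within the allowance; without the median added the miss is 2.1 kcal/mol; this step is itself among the 38 steps counted.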